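Which groups sit on the reacting atoms of `C=CC[C@H]1C[C@@H:5]2[CH:2]=[CH:9][C@@:7]1(C(=O)OC)[C:3](=O)[O:8]2>>C=CC[C@H]1C[CH:5]=[CH:2][CH:9]=[C:7]1C(=O)OC.O=[C:3]=[O:8]`? As drawn, from left to right, this step is a retro-Diels-Alder loss of carbon dioxide from the bicyclic adduct of a 2-pyrone and an alkene.

C7 bears four carbons: the carbon of the methyl ester group, C3, C9 and a ring carbon that carries an allyl group. C5 bears one hydrogen, O8, C2 and a ring methylene. C3 carries a carbonyl oxygen besides its bonds to C7 and O8. C2 and C9 each bear one hydrogen, and a double bond joins them.

How are these atoms linked? C5 and C7 are the two bridgeheads, and three bridges of two atoms each run between them. One bridge is C2 and C9, one is O8 and C3, and the third is the methylene with the allyl-bearing carbon. The two all-carbon bridges close a six-membered carbon ring with C5 and C7. No bond of the third bridge, the allyl group or the ester group changes as drawn.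

Which bonds break? C7-C3 breaks, and C5-O8 breaks. These two bonds tie the bridge of O8 and C3 to the carbon skeleton. No bond forms between atoms that were apart.

Which bonds change order? C7-C9 rises to a double bond. C2-C5 rises to a double bond. C9-C2 drops to a single bond. O8-C3 rises to a double bond.

What is new in the products? The six-membered ring remains and now carries a diene, with the ester group on C7 at one end and C5, free of oxygen and bearing one hydrogen, at the other. C3 and its two oxygens leave as carbon dioxide.

B3LYP-D3(BJ)/def2-SVP, gas phase, for energies, geometries and harmonic frequencies alike; in this class one molecule passes through the saddle point, and both barriers count from the reactant at its lowest located minimum. The energy that vibrations keep at absolute zero, the zero-point energy, differs between starting point and saddle point: that difference is added. The barrier goes from 28.6 kcal/mol in electronic energy to 26.1 kcal/mol with zero-point energy: by -2.5 kcal/mol. 59 reactions counted for the class: a median correction of -2.7 kcal/mol, four in five between -2.8 kcal/mol and -2.5 kcal/mol. Taking 2.7 kcal/mol off the electronic barrier of each of these reactions gave the one with zero-point energy to within 0.2 kcal/mol in at least four cases in five: the margin to keep. Here: 28.6 kcal/mol less 2.7 kcal/mol leaves 25.9 kcal/mol, against 26.1 kcal/mol computed: 0.2 kcal/mol apart, inside the margin. With the geometries unchanged, a better level, ωB97M-V/def2-TZVP, gives this step an electronic barrier of 35.6 kcal/mol.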